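Exam question: trace the reaction of the two molecules below along its path, from the reactant end to the product end, and state which bonds change, where the transition state lies and how the changing bonds keep time with one another.

Answer: at the reactant end stand `FC[C:6]#[CH:4]` and `C[S:9][OH:8]`. In the alkyne, C6 and C4 share a triple bond; C6 carries the fluoromethyl group and C4 carries one hydrogen. In the sulfenic acid, S9 carries a methyl group and O8, and O8 carries H8. The drawn product is `C[S@:9]([C:6](CF)=[CH2:4])=[O:8]`. There S9 has three neighbours, the methyl group, O8 and C6, while the former H8 is bound to C4, which now carries two hydrogens. The step drawn here, read from left to right, is a syn addition of a sulfenic acid to an alkyne over five centres, giving the vinyl sulfoxide.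

The labels show what must change. C4-H8 forms, C6-S9 forms and O8-H8 breaks, so one drawn step moves a hydrogen and joins sulfur to carbon. C4-C6, a triple bond in the alkyne, is drawn as a double bond in the product, and so is S9-O8, a single bond in the sulfenic acid.

Unless something else is named, an energy here is an electronic energy at B3LYP-D3(BJ)/def2-SVP in the gas phase and a barrier is counted from the complex of the two partners. The bond orders are of Wiberg's kind, in the IAO basis. Look at H8 with its neighbours C4 and O8, and at S9 with C6. 5% of the way along the stretch of the path in which the bonds change, the electronic energy at B3LYP-D3(BJ)/def2-SVP in the gas phase lies 4.8 kcal/mol above the complex of the two partners; C4-H8 measures 1.89 Å (bond order 0.07), C6-S9 measures 2.79 Å (0.07), O8-H8 measures 0.99 Å (0.79).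

Where does the transition state lie? The transition state comes at 51% of the stretch of the path in which the bonds change. How high does it stand? The calculation gives a barrier of 14.5 kcal/mol at B3LYP-D3(BJ)/def2-SVP in the gas phase, in electronic energy, above the complex of the two partners. Beside it stands a barrier of 17.8 kcal/mol at ωB97M-V/def2-TZVP//B3LYP-D3(BJ)/def2-SVP in the gas phase, in electronic energy, above the complex of the two partners. How far have the three changing bonds come at that saddle point? The three forming and breaking bonds have made 40% of their change in bond order at the transition state, on average: by that measure (under 40% early, over 60% late) it is central; where it lies on the way, in per cent of the stretch, is another measure. And how do the two bonds to H8 stand against each other there? At the transition state, O8-H8 and C4-H8 are about equally far along.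

Do O8-H8 and C4-H8 change one after the other, or side by side? Along the path O8-H8 and C4-H8 change together. Where along the stretch does each of the three bonds reach the middle of its change? C4-H8 is half changed at 54% of the stretch of the path in which the bonds change, C6-S9 is half changed at 54% of that stretch, and O8-H8 is half changed at 54% of that stretch. The path runs in one stage.

Look again at H8 with C4 and O8, and at S9 with C6. 96% of the way along the stretch of the path in which the bonds change, the electronic energy at B3LYP-D3(BJ)/def2-SVP in the gas phase lies 11.1 kcal/mol below the complex of the two partners; C4-H8 measures 1.10 Å (bond order 0.89), C6-S9 measures 2.01 Å (0.75), O8-H8 measures 1.97 Å (0.05). The point at 96% of that stretch is not the path's end: its energy stands 7.9 kcal/mol above the minimum at the product end of the path. The step comes with a -19.0 kcal/mol reaction energy at B3LYP-D3(BJ)/def2-SVP in the gas phase, in electronic energy, between the minima at the two ends of the path.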